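The forecaster could see the two drawn reactants, the drawn product and the bonds that change between them; it saw no energy, no optimised geometry and no charge. The reactants are `C=[C:2]=[CH:4][OH:1]` and `N=[C:5]=[NH:6]`, and the product is `[H]/N=[C:5](\[C:2](=C)[CH:4]=[O:1])[NH2:6]`. For naming them, partner A is `C=[C:2]=[CH:4][OH:1]`, which bears O1, C2, C4 and H1, and partner B is `N=[C:5]=[NH:6]`, which bears C5 and N6. Read off the drawings, C5-C2 forms, N6-H1 forms and O1-H1 breaks. The hydrogen H1 thereby moves from oxygen to nitrogen, while the hydroxyl-bearing carbon C4 ends as the carbon of an aldehyde group. The atoms C5, C2, C4, O1, H1 and N6 make up a ring of six atoms at the transition state.

From these drawings the forecaster reasoned that the release of energy should be large. It reasoned that an allene carrying a hydroxyl group would become a conjugated aldehyde, and that the cumulated partner would become an amidine. With that driving force the transition state was expected to lie on the reactant side. The forecaster argued that the central allene carbon should act as the nucleophile and the central carbon of the other molecule as the electrophile. The forecaster pictured the proton transfer as a response to charge that would gather on nitrogen. The new carbon-carbon contact was therefore expected to be long at the saddle point, and the hydroxyl bond should be stretched only slightly, with the hydrogen still expected closer to oxygen than to nitrogen. For the barrier, the forecaster thought that aligning the two cumulated systems would cost energy, but that the polarity of the two partners should keep the cost below that of a common thermal ene reaction.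

The geometry comes first. The optimised saddle point has a C5-C2 distance of 2.12 Å at the transition state, against a C5-C2 distance of 1.51 Å at the product end of the path. The blind forecast of 2.10 Å for C5-C2 at the transition state was 0.02 Å too short, which counts as a hit. The hydroxyl bond starts with an O1-H1 distance of 0.98 Å at the reactant end of the path, and the calculation finds an O1-H1 distance of 1.07 Å at the transition state. On this second length, the forecast of 1.15 Å for O1-H1 was 0.08 Å too long, which counts as a hit. On the nitrogen side of the same hydrogen the structure shows an N6-H1 distance of 1.47 Å, to be set beside an N6-H1 distance of 1.02 Å at the product end of the path.

How far have the bonds come at this point? As to the quantities used, the charges are IAO charges and the bond orders are of Wiberg's kind, in the IAO basis, at B3LYP-D3(BJ)/def2-SVP. For the carbon-carbon bond, C5-C2 stands at 33% of its change in bond order at the transition state. For the two bonds to hydrogen, N6-H1 stands at 26% of its change in bond order, and O1-H1 stands at 26% of its change in bond order. Over all of them, the three forming and breaking bonds have made 28% of their change in bond order on average, and the computed path carries a synchronicity of 0.92 at the transition state. Concerning the position of the saddle point, the blind forecast that the transition state would be early holds: this is an early transition state.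

Charge moves between the molecules as well: partner A has given up 0.09 e of charge at the transition state, and partner B has taken up 0.09 e of charge at the transition state.

What remains is the height of the saddle point. The convention for the energies is this: the level is ωB97M-V/def2-TZVP//B3LYP-D3(BJ)/def2-SVP in the gas phase and the energies are given in electronic energy, unless something else is named; a barrier is counted from the separated molecules. Bending the two molecules into shape has its price, and the electronic distortion energy of partner A at B3LYP-D3(BJ)/def2-SVP in the gas phase, 18.1 kcal/mol, and that of partner B, 18.7 kcal/mol, are about the same. Against this price stands an electronic interaction energy of -29.0 kcal/mol between the two distorted partners at the transition state at B3LYP-D3(BJ)/def2-SVP in the gas phase. On the geometry's own functional the result is a 7.9 kcal/mol barrier in electronic energy above the separated molecules at B3LYP-D3(BJ)/def2-SVP in the gas phase. A second functional yields a 16.6 kcal/mol barrier in electronic energy above the separated molecules at M06-2X/def2-TZVP//B3LYP-D3(BJ)/def2-SVP in the gas phase. The third treatment arrives at a 16.5 kcal/mol barrier in electronic energy above the separated molecules at ωB97M-V/def2-TZVP//B3LYP-D3(BJ)/def2-SVP in the gas phase. The blind forecast of 22.0 kcal/mol for the barrier in electronic energy above the separated molecules at ωB97M-V/def2-TZVP//B3LYP-D3(BJ)/def2-SVP in the gas phase was 5.5 kcal/mol too high.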